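`C=C/[CH:8]=[N+:2](/C)[CH2-:4].CS[C:9]#[CH:3]>>C=C[C@@H:8]1[N:2](C)[CH2:4][CH:3]=[C:9]1SC`

`C/[N+:2]([CH2-:4])=[CH:8]/[C:6](C)=O.CS[C:9]#[CH:3]>>CS[C:9]1=[CH:3][CH2:4][N:2](C)[C@@H:8]1[C:6](C)=O`

Taken from left to right as drawn, the one reaction is a 1,3-dipolar cycloaddition of an azomethine ylide to an alkyne and so is the other.

The vinyl member and the acetyl member share one alkyne on the left-hand side: C3 carries a hydrogen and C9 a methylthio group. Beside it, each member has an azomethine ylide in which N2 bears a methyl group, a formal positive charge and a double bond to C8, while C4 is a methylene end with a formal negative charge. The right-hand side of each member is one neutral molecule, with a ring of five atoms in the sequence N2, C4, C3, C9, C8. Two bonds are new there: C8-C9 and C4-C3. No pair of atoms bonded on the left-hand side is unbonded on the right-hand side. C9-C3, drawn triple on the left, is drawn double on the right, and C8-N2, drawn double on the left, is drawn single on the right. The one changed group is the substituent on C8: a vinyl group in the vinyl member, and in the acetyl member an acetyl group attached through its carbonyl carbon C6. On both sides the group sits directly on C8, one of the atoms whose bonds change. On the right-hand side, C9 and N2 are the ring neighbours of C8, and C3 and C4 lie two ring bonds from it.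

Which member has the lower, that is the more negative, reaction energy is said only for differences above 1.0 kcal/mol; the four numbers rest on the structures optimised at B3LYP-D3(BJ)/def2-SVP, on which the harmonic frequencies are computed at the same level; for both members the reaction energy is taken between the separate, relaxed molecules of the two sides, right-hand side less left-hand side; the level B3LYP-D3(BJ)/def2-SVP and the gas phase are common to the four reaction energies; each free energy is that of ideal gases at 1 atm and 298.15 K; both reactions join two molecules into one; the entropy lost with the free motion of two molecules enters only the free energy, with a plus sign. In electronic energy, -80.3 kcal/mol is computed as the reaction energy of the vinyl member, -71.6 kcal/mol as that of the acetyl member, so that the vinyl member lies 8.7 kcal/mol lower. In free energy the reaction energy of the vinyl member is -61.5 kcal/mol and that of the acetyl member -54.3 kcal/mol; the vinyl member's reaction energy is the lower of the two, by 7.2 kcal/mol. The difference, the acetyl member's reaction energy less the vinyl member's, is itself a reaction energy: that of a formal exchange, the acetyl member's reaction run forwards and the vinyl member's run backwards. On going from electronic energy to free energy the reaction energy of the vinyl member shifts by +18.8 kcal/mol, the one of the acetyl member by +17.3 kcal/mol; with its sign, the difference is +8.7 kcal/mol before and +7.2 kcal/mol after the change, 1.5 kcal/mol apart. From 374 reactions of this class 545 pairs were formed and counted: the median shift of a reaction energy is 17.7 kcal/mol in size, the median change of a difference 0.7 kcal/mol; eight in ten differences change by 1.6 kcal/mol or less; for the 468 pairs that can be ranked in electronic energy, the ranking in free energy is the same in 429, reversed in none and too close to call in 39; this pair is part of that count. On a further pair from this class, estimate the difference in free energy by the one in electronic energy; eight times out of ten the two lie within 1.6 kcal/mol; the lower member stays the lower in 429 of 468 pairs that can be ranked; one reaction energy alone shifts by 17.7 kcal/mol in the median, at least double the 0.7 kcal/mol of a difference; the 1.6 kcal/mol reflects how the differences scatter, not how accurate the harmonic treatment is. The rule, applied to this pair, misses by 1.5 kcal/mol, within the 1.6 kcal/mol allowed; the ranking is the same both times: the vinyl member lies lower in electronic energy and in free energy.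

How often such an estimate holds was counted on some computed cases of the class; for further cases it may hold less often.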